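The methoxycarbonyl member: `COC(=O)[C@H:8](C)[C:9](=O)[N:6]=[N+:7]=[N-:4]>>COC(=O)[C@H:8](C)[N:6]=[C:9]=O.[N:7]#[N:4]`. The methoxymethyl member: `COC[C@H:8](C)[C:9](=O)[N:6]=[N+:7]=[N-:4]>>COC[C@H:8](C)[N:6]=[C:9]=O.[N:7]#[N:4]`. Taken from left to right as drawn, each of the two reactions is a Curtius rearrangement.

Both reactions share the same working core. On the left-hand side of each stands one molecule, an acyl azide: C8 is bonded to the carbonyl carbon C9, and C9 carries the azide chain N6, N7, N4. On the right-hand side of each stand two molecules, an isocyanate and molecular nitrogen. The isocyanate contains the chain C8, N6, C9, ending in the carbonyl oxygen, and the nitrogen molecule consists of N7 and N4. One new bond appears in both reactions: C8-N6 forms. Two bonds are gone: C8-C9 breaks and N6-N7 breaks. C9-N6, single on the left-hand side, rises to a double bond in the isocyanate. N7-N4, double on the left-hand side, is a triple bond in the nitrogen molecule. The one group that changes from one reaction to the other stands on C8: a methoxycarbonyl group in the methoxycarbonyl member, a methoxymethyl group in the methoxymethyl member. On both sides of each reaction, that group sits directly on C8, an atom whose bonds change, and none of its own atoms carries a label.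

Two reaction energies within 1.0 kcal/mol of each other are too close to call; otherwise the more negative one is named as the lower; structures are not part of the comparison: reactants and products are the gas-phase ones in both media; a reaction energy is, for both members, the difference between the separate, relaxed molecules of the two sides, left-hand side subtracted from right-hand side; the reaction energies compared are electronic ones, from the single level B3LYP-D3(BJ)/def2-SVP. In the gas phase, -45.2 kcal/mol is computed as the reaction energy of the methoxycarbonyl member, -46.1 kcal/mol as that of the methoxymethyl member: too close to call, the difference being 0.9 kcal/mol. For the reaction energy in a conductor-like polarizable continuum model of acetonitrile the calculation returns -44.9 kcal/mol for the methoxycarbonyl member and -46.1 kcal/mol for the methoxymethyl member; the two differ by 1.2 kcal/mol, with the methoxymethyl member the lower. Subtracting the methoxycarbonyl member's reaction energy from the methoxymethyl member's gives the energy of a formal exchange: the methoxymethyl member's reaction forwards, the methoxycarbonyl member's backwards. As the medium changes, the methoxycarbonyl member's reaction energy shifts by +0.3 kcal/mol, the methoxymethyl member's by 0.0 kcal/mol; the difference between the two changes by 0.3 kcal/mol, from -0.9 kcal/mol to -1.2 kcal/mol. The count for this class covers 297 pairs built from 203 reactions: a reaction energy shifts by 0.6 kcal/mol in the median, a difference by 0.4 kcal/mol (sizes only); eight in ten differences change by 0.9 kcal/mol at most; a lower member is named in the gas phase in 148 pairs; in the conductor-like model of acetonitrile that member stays lower in 124, gives way in none, and the call is too close in 24; this pair is one of the pairs counted for the class. For one more pair from the class, the difference in the gas phase serves as the estimate in the conductor-like model of acetonitrile, to within 0.9 kcal/mol eight times out of ten; the lower member stays the lower in 124 of 148 pairs that can be ranked; one reaction energy alone shifts by 0.6 kcal/mol in the median, more than the 0.4 kcal/mol of a difference but short of double; agreement between the two settings is counted; the accuracy of the continuum model is a separate matter. This pair's own difference changes by 0.3 kcal/mol between the two settings, within the rule's 0.9 kcal/mol; no ranking can be given in the gas phase; in the conductor-like model of acetonitrile the methoxymethyl member is the lower.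

How often such an estimate holds was counted on some computed cases of the class; for further cases it may hold less often.

On the same geometries the more reliable ωB97M-V/def2-TZVP gives gas-phase reaction energies of -54.7 kcal/mol for the methoxycarbonyl member and -55.1 kcal/mol for the methoxymethyl member.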